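Look at what you have on the board: two azides, `CC(C)(C)[N:5]=[N+:6]=[N-:4]` and `COc1ccccc1[N:5]=[N+:6]=[N-:4]`, and one partner for both, the cyclopropene `[CH:8]1=[CH:9]C1`. Where do the two members differ? Only on N5, the azide end that becomes bonded to C9. There N5 carries either a tert-butyl group or a 2-methoxyphenyl ring, with the methoxy group on the ring carbon next to the one bonded to N5. The changed group therefore sits directly on an atom that gains a bond. At the other azide end, N4 carries no substituent, and C8 and C9 each carry one hydrogen, with the ring methylene joining them. Two bonds form, N5-C9 and N4-C8, closing a ring of five atoms. N5-N6 drops to a single bond, and so does C9-C8.

What would you expect from the structures alone? The forecaster reasoned that cyclopropene would be the electron-rich partner and would donate from its filled orbital into the empty orbital of the azide. An aryl ring on N5 should lower that empty orbital, while a tert-butyl group should push it up. The forecaster judged that the ortho methoxy group would blunt the aryl effect only slightly. It reasoned that a tert-butyl group on N5 would also stand in the way of the N5-C9 bond, whereas a flat aryl ring could turn aside. The forecaster concluded that the 2-methoxyphenyl member should have the lower barrier, and it guessed a definite gap between the two.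

Energies are given in electronic energy at ωB97M-V/def2-TZVP//B3LYP-D3(BJ)/def2-SVP in the gas phase, unless something else is named, and a barrier is counted from the separated molecules. The blind forecast that the 2-methoxyphenyl member would have the lower barrier holds: the barrier in electronic energy above the separated molecules at ωB97M-V/def2-TZVP//B3LYP-D3(BJ)/def2-SVP in the gas phase for the 2-methoxyphenyl member, 13.4 kcal/mol, is lower than that for the tert-butyl member, 14.6 kcal/mol. As for the size, the blind forecast of 2.5 kcal/mol for the gap by which the 2-methoxyphenyl member would lie below the other, both barriers taken in electronic energy above the separated molecules at ωB97M-V/def2-TZVP//B3LYP-D3(BJ)/def2-SVP in the gas phase, came out 1.3 kcal/mol too large, which counts as a hit. Member against member, the barrier in electronic energy above the separated molecules at ωB97M-V/def2-TZVP//B3LYP-D3(BJ)/def2-SVP in the gas phase of the 2-methoxyphenyl member lies 1.2 kcal/mol below that of the tert-butyl member.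

Now open up each transition state. Which bond do you ask about? Take N5-C9, on the atom with the changed group, and set N4-C8, at the other end of the azide, beside it. In the optimised structures, N5-C9 at the transition state of the tert-butyl member, 2.23 Å, and N4-C8, 2.23 Å, are about the same, and N5-C9 at the transition state of the 2-methoxyphenyl member, 2.21 Å, and N4-C8, 2.22 Å, are about the same. How far has each bond come? Here by bond order is meant the Wiberg bond order in the IAO basis, at B3LYP-D3(BJ)/def2-SVP. N4-C8 and N5-C9 are about equally far along at the transition state of the tert-butyl member, and at the transition state of the 2-methoxyphenyl member, N4-C8 and N5-C9 are about equally far along. The transition state is early in both members. Across the pair, the two members are about the same in the N5-C9 distance, the N4-C8 distance, the mean share of their change in bond order that the two forming bonds have made and the synchronicity, all at the transition state.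

Where does the step end? The reaction energy in electronic energy between the separate, relaxed molecules of the two sides at ωB97M-V/def2-TZVP//B3LYP-D3(BJ)/def2-SVP in the gas phase for the 2-methoxyphenyl member, -56.3 kcal/mol, is lower than that for the tert-butyl member, -54.9 kcal/mol. One more view of the two barriers: the barrier in electronic energy above the separated molecules at B3LYP-D3(BJ)/def2-SVP in the gas phase for the tert-butyl member, 9.4 kcal/mol, and that for the 2-methoxyphenyl member, 8.8 kcal/mol, are about the same.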